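In `CC(=O)[N:3]=[S@:9](c1ccccc1)[CH2:5][C:1](C)=[CH2:4]` sulfur S9 bears a phenyl ring, the methylene carbon C5 and a doubly bonded nitrogen N3, and N3 in turn bears an acetyl group. Next to C5 stands C1, which carries a methyl group and a double bond to the terminal methylene carbon C4. On the other side of the arrow stands `CC(=O)[N:3]([CH2:4][C:1](C)=[CH2:5])[S:9]c1ccccc1`. The step drawn here, read from left to right, is a [2,3] rearrangement of an allyl sulfilimine to an N-allyl sulfenamide.

Neither molecule has a formal charge drawn on any atom. Sulfur in the reactant has three neighbours and a configuration drawn at it; in the product S9 has two neighbours, N3 and the phenyl ring, and is drawn without a configuration. Nitrogen N3 of the product has three neighbours: the acetyl carbon, S9 and C4. The three carbons C4, C1 and C5 form an allyl unit on both sides, with the methyl group on its central carbon C1, and the two sides differ in which end of that unit is bound to a heteroatom. C4-N3 is the new bond, joining the terminal alkene carbon of the reactant to the nitrogen. C5-S9 is lost, and with it the one link between the sulfur and the carbon chain. C4-C1 drops to a single bond, and C1-C5 rises to a double bond. C5 is the terminal methylene carbon of the product, bound to C1 alone among the heavy atoms. The bond between sulfur and nitrogen is drawn double in the reactant and single in the product.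

The two levels differ in how the energy is computed, not in the structures: the geometries are those of B3LYP-D3(BJ)/def2-SVP; the energies are electronic, in the gas phase; reaction energies are differences between the reactant and the product, each at its lowest located minimum. At B3LYP-D3(BJ)/def2-SVP this step's reaction energy is -30.2 kcal/mol; at ωB97M-V/def2-TZVP it is -22.9 kcal/mol: the reaction energy shifts by +7.3 kcal/mol. For this class (70 counted steps), shifts run from +5.8 kcal/mol to +8.2 kcal/mol in eight cases of ten, with a median of +6.8 kcal/mol; this step, one of those counted, lies inside that span. For a further step of this class, add 6.8 kcal/mol to its reaction energy at B3LYP-D3(BJ)/def2-SVP to estimate the one at ωB97M-V/def2-TZVP; 1.4 kcal/mol is the margin (how far that span reaches from its median); it is the shift's spread that the margin measures: how near either level comes to the true value is another matter. This step by the rule: -30.2 kcal/mol plus 6.8 kcal/mol comes to -23.4 kcal/mol, against -22.9 kcal/mol at ωB97M-V/def2-TZVP, 0.5 kcal/mol away, inside the margin; if the 6.8 kcal/mol is left out, the gap comes to 7.3 kcal/mol.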